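Picture the two structures on the board, with nothing but the drawing to go on. The forecaster thought at once of a cycloaddition in which the two new bonds would be made in a single transition state. Before we follow that reasoning, let us fix the names: partner A is `Cl[C:6]#[N+:9][N-:8]c1ccccc1`, which bears C6, N8 and N9, and partner B is `[CH2:1]=[CH:7]C=O`, which bears C1 and C7. In the drawing, C6-C7 forms and N8-C1 forms. C7 is joined to C1, and C6 is joined to N8 through N9. The product as drawn holds a five-membered ring. The formyl group stands on C7, the chlorine on C6 and the phenyl ring on N8.

How did the forecaster get to its lengths? The forecaster reasoned that the methylene end C1 would be the most electrophilic and most accessible site of partner B, so that the contact with N8 should be well developed. It reasoned that C6-C7 would be made at the substituted carbon, and that carbon-carbon contacts should in general reach the transition state at wider separations than nitrogen-carbon ones. Even so, the forecaster expected the carbon-carbon contact to be the slightly shorter of the two. The forecaster judged that both distances would still be far from their final bond lengths, so it expected an early transition state.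

And the barrier? The forecaster thought that partner A would be a reactive dipole and partner B an activated alkene, so the electronic match should be good. It argued that pairing C6 with the substituted carbon would cost some orbital matching, and, mistakenly, that counting from a preformed complex would add an entropic penalty, when counting that way in fact removes most of the entropic cost of bringing the partners together. From these two supposed costs the forecaster guessed its barrier.

Now to the optimised structures. At the saddle point the reacting atoms form a ring of five atoms, with partner B in its s-trans shape, and the structure has a single imaginary frequency of 206i cm-1. What is the carbon-carbon separation there? The calculation finds a C6-C7 distance of 2.42 Å at the transition state. On that length, the forecast of 2.25 Å for C6-C7 is 0.17 Å shorter than the calculated value. The other contact comes out as an N8-C1 distance of 2.41 Å. The forecast of 2.35 Å for N8-C1 is 0.06 Å shorter than the calculated value and counts as a hit. For scale, the finished ring has a C6-C7 distance of 1.52 Å at the product end of the path and an N8-C1 distance of 1.47 Å.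

How far have the bonds come? You need a convention here: the charges are IAO charges and the bond orders are of Wiberg's kind, in the IAO basis, at B3LYP-D3(BJ)/def2-SVP. By that measure C6-C7 has made 17% of its change in bond order at the transition state, and N8-C1 has made 20% of its change in bond order. The computed structure also shows a synchronicity of 0.93 at the transition state, and along the path the bonds change in one stage. As to where the saddle point lies on the path, the blind forecast that the transition state would be early holds: this is an early transition state.

What does it cost to reach this geometry? One more convention: barriers are counted from the complex of the two partners; unless something else is named they are given in free energy (low modes after Grimme, 1 M), in the gas phase, at ωB97M-V/def2-TZVP//B3LYP-D3(BJ)/def2-SVP. Bending the two molecules takes 7.2 kcal/mol of electronic energy to distort partner A into its transition-state shape at B3LYP-D3(BJ)/def2-SVP in the gas phase. For the other molecule it is 1.6 kcal/mol of electronic energy to distort partner B into its transition-state shape at B3LYP-D3(BJ)/def2-SVP in the gas phase. Against these stands an electronic interaction energy of -11.6 kcal/mol between the two distorted partners at the transition state at B3LYP-D3(BJ)/def2-SVP in the gas phase. Beyond the saddle point the ring closure ends with a -59.9 kcal/mol reaction energy in free energy (low modes after Grimme, 1 M) between the minima at the two ends of the path at ωB97M-V/def2-TZVP//B3LYP-D3(BJ)/def2-SVP in the gas phase. The climb itself is a barrier in free energy (low modes after Grimme, 1 M) above the complex of the two partners at ωB97M-V/def2-TZVP//B3LYP-D3(BJ)/def2-SVP in the gas phase that comes to 7.9 kcal/mol. Set beside this height, the blind forecast of 18.5 kcal/mol for the barrier in free energy (low modes after Grimme, 1 M) above the complex of the two partners at ωB97M-V/def2-TZVP//B3LYP-D3(BJ)/def2-SVP in the gas phase lies 10.6 kcal/mol over the calculated value.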